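How high is the barrier for swinging the aryl ring past the pyrimidine in this molecule? Start with the drawing. `c1cc(cc(c1)Nc1nc[c:4]([c:8](-[c:6]2[cH:3]cc(F)c[c:5]2[O:2]C)[n:1]1)[Cl:7])CS(C)(=O)=O` On the pyrimidine, C8 sits between N1 and C4, and the ring also carries an anilino arm, whose far benzene ring holds a methylsulfonylmethyl group. The aryl partner is a benzene ring with a methoxy group on C5 and a fluorine opposite C6. The moving part is C6-C8, the single bond from C6 of that benzene ring to C8 of the pyrimidine. The motion is a turn around the bond linking two aromatic rings, by way of the flat form. Next to the axis, C3 bears a hydrogen, C5 bears a methoxy group, N1 is bare and C4 bears a chlorine. In the flat form C5 lines up with N1, and C3 with C4. Both energies and geometries rest on OrbMol v2, a neural network potential.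

Working blind from the drawing and the motion, the forecaster began with the bond itself, reasoning that conjugation between the pyrimidine and the phenyl ring favoured flatness only weakly. It then sorted the flanks, with chlorine crowding the pyrimidine on the C4 side, N1 left open with only its lone pair, and the methoxy oxygen O2 as the sole real ortho group on the phenyl ring. It judged the specified passage the easier of the pair, as the alternative forced oxygen against chlorine. Even so, it took H3 pressing on the chlorine for a real clash, and it saw O2 and N1 as lone-pair neighbours that added repulsion and no stabilising contact. The methoxy methyl, pointing away in its ring plane, the fluorine and the distant sulfone arm it treated as spectators. It therefore settled on a clearly twisted minimum that relieved both contacts and kept some conjugation. With angle splaying at C8 and C6 softening the flat form, it called for a moderate barrier, above that of a simple mono-ortho biaryl with an open nitrogen flank.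

Now for the run itself. The potential stands in for ωB97M-V/def2-TZVPD. Follow the torsion first, reading the passage at its marked points. The twist about C6-C8 is about 65° at the outset, 0° at the top and about 65° at the finish. At the top the dihedral angle C5-C6-C8-C4 comes to 180°. Next come the contacts on each side of the axis. At the top, where C5 meets N1, O2···N1 is down to 2.54 Å. At the top, where C3 meets C4, H3···Cl7 is down to 2.26 Å. Then the hinge. C6-C8 reads 1.49 Å at the top, against 1.49 Å at the outset and 1.48 Å at the finish. The angle C6-C8-N1 goes from 117° through 116° at the top to 117°. Now the cost. Counting starts at the first minimum, with gas-phase electronic energy. The whole passage costs a 9.6 kcal/mol barrier. The barrier rests on one initial conformer. Start and end carry the same drawing, worth remembering when the ends get compared. The end minus the start is 0.0 kcal/mol, too little to call one the lower. A note for the margin here. The passage with C5 facing C4 was not computed. Now the forecast gets its grades, the barrier first and the twist second. On the barrier the forecaster gave 5.0 kcal/mol, which is 4.6 kcal/mol too low. The guess for the twist at the start, 52°, lay about 13° too narrow.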